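Let us put the step on the board and read it slowly: `CC(=O)O[c:2]1nc[cH:9][n:5][n:3]1.c1cc(C[C:6]#[CH:1])co1>>CC(=O)O[c:2]1nc[cH:9][c:6](Cc2ccoc2)[cH:1]1.[N:5]#[N:3]`. On the left stands a six-membered ring with three nitrogens, and two of them, N3 and N5, are bonded to each other. C2 carries the acetoxy group through its oxygen and has N3 as a ring neighbour. C9 carries a hydrogen and has N5 as a ring neighbour. These two carbons sit across the ring from each other. In the partner, C1 is the terminal alkyne carbon with its hydrogen, and C6 bears a methylene group that leads on to a furan ring.

Now we read the bonds. C2-C1 forms and C9-C6 forms. C2-N3 breaks and N5-C9 breaks, and N3 and N5 leave as dinitrogen. What remains is a new six-membered ring with a single nitrogen, with the acetoxy group on C2 and the methylene group on C6.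

What do we want to know? Do these changes belong to one step or to several? Does the bicyclic adduct stand as a minimum on the path? How high is the saddle point, and what happens to that number when other levels of theory are applied to the same structures?

The step drawn here, read from left to right, is a Diels-Alder reaction of a triazine or pyridazine with an alkyne in which dinitrogen leaves in the same kinetic step. From the saddle point the path followed at this level leads down to the aromatic ring and dinitrogen; at the bicyclic adduct's geometry, far below the saddle point, it crosses a nearly flat shelf, falling only a little, without stopping at a minimum: on this path cycloaddition and loss of dinitrogen are one step.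

Now we want a number for the saddle point. For the energies, what follows is electronic energy at ωB97M-V/def2-TZVP on geometries from B3LYP-D3(BJ)/def2-SVP in the gas phase, with each barrier counted from the separated molecules, wherever nothing else is named. The climb comes out as a barrier of 21.4 kcal/mol at ωB97M-V/def2-TZVP//B3LYP-D3(BJ)/def2-SVP in the gas phase, in electronic energy, above the separated molecules.

What does each level make of this same saddle point? On the geometries optimised at B3LYP-D3(BJ)/def2-SVP, the saddle point's and those of the minima on both sides, the barrier in electronic energy above the separated molecules in the gas phase comes to 17.1 kcal/mol at B3LYP-D3(BJ)/def2-SVP, 26.6 kcal/mol at B3LYP/6-31G(d), 21.7 kcal/mol at M06-2X/def2-TZVP, 22.5 kcal/mol at ωB97X-D/6-311+G(d,p) and 21.4 kcal/mol at ωB97M-V/def2-TZVP. We write the offsets beside that row one at a time. The entry for the smaller basis reads across like this: set against B3LYP-D3(BJ)/def2-SVP, B3LYP/6-31G(d)//B3LYP-D3(BJ)/def2-SVP raises the barrier, counted from the separated molecules, by 9.5 kcal/mol (this shift includes the effect of dropping the dispersion correction); both barriers are in electronic energy in the gas phase. Next on the board, set against B3LYP-D3(BJ)/def2-SVP, M06-2X/def2-TZVP//B3LYP-D3(BJ)/def2-SVP raises the barrier, counted from the separated molecules, by 4.6 kcal/mol; both barriers are in electronic energy in the gas phase. And for the remaining entry, set against B3LYP-D3(BJ)/def2-SVP, ωB97X-D/6-311+G(d,p)//B3LYP-D3(BJ)/def2-SVP raises the barrier, counted from the separated molecules, by 5.4 kcal/mol; both barriers are in electronic energy in the gas phase.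

Where does the step lead? The path ends in a -96.7 kcal/mol reaction energy at ωB97M-V/def2-TZVP//B3LYP-D3(BJ)/def2-SVP in the gas phase, in electronic energy, between the minima at the two ends of the path. The calculation also has a -93.6 kcal/mol reaction energy at B3LYP-D3(BJ)/def2-SVP in the gas phase, in electronic energy, between the minima at the two ends of the path.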